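I begin with what the forecaster could see. It had the drawn reaction in front of it: `C[C:6](C)=[CH:8]N.C[C:7](=O)[NH2:2]>>C[C:7](=O)[C:6](C)(C)[CH:8](N)[NH2:2]`. It had the bonds that change, the level and the medium. It had no number of the calculation. So I begin where it began, with the drawing.

Partner A is `C[C:7]([NH2:2])=O`, which bears N2 and C7, and partner B is `C[C:6](C)=[CH:8]N`, which bears C6 and C8. I read the atoms off one by one. C7 carries a methyl group, the carbonyl oxygen and N2. C6 carries two methyl groups and a double bond to C8. C8 carries one amino group. In the product, C6 has four carbon neighbours and C8 has two nitrogens. C7-C6 forms. N2-C8 forms. C7-N2 breaks. C6-C8 drops to a single bond. That much I commit to from the drawing alone.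

Now the forecaster's line of thought. The forecaster pictured a ring of four atoms: C7, C6, C8 and N2. The forecaster reasoned that the amino group pushed electron density onto C6. C6 should therefore reach for the carbonyl carbon C7. C8 would then become an acceptor, and N2 would swing over to it. The forecaster judged that C7-C6 would be the more advanced bond at the transition state, and that N2-C8 would stay longer.

Then came the cost. The forecaster thought a four-membered cyclic transition state would have poor orbital overlap. It reasoned that C7 was a weak electrophile. It argued that the delocalized nitrogen lone pair would have to be sacrificed. Forming a quaternary carbon at C6 should add cost. Partner B would also lose its conjugation. The forecaster concluded that the step would be costly. It judged that the product would not be strongly stabilized, and that the transition state should sit near the middle of the path.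

Now I go to the computed saddle point, one bond at a time. The new carbon-carbon contact comes up for inspection here. The optimised structure has a C7-C6 distance of 1.72 Å at the transition state. The forecast of 2.02 Å for C7-C6 was 0.30 Å too long. The finished bond has a C7-C6 distance of 1.54 Å at the product end of the path.

Next is the contact between nitrogen and carbon. The same structure has an N2-C8 distance of 2.13 Å at the transition state. The forecast of 2.15 Å for N2-C8 was 0.02 Å too long, which counts as a hit. The finished bond has an N2-C8 distance of 1.46 Å at the product end of the path.

The breaking bond needs two points side by side: a C7-N2 distance of 1.37 Å at the reactant end of the path and a C7-N2 distance of 1.56 Å at the transition state.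

Lengths give me geometry. For progress I need another measure. By bond order is meant the Wiberg bond order in the IAO basis, by charge the IAO charge, at B3LYP-D3(BJ)/def2-SVP. The saddle point carries C7-C6 with a bond order of 0.69 at the transition state, N2-C8 with a bond order of 0.32 and C7-N2 with a bond order of 0.80. The fourth changing bond shows C6-C8 with a bond order of 1.08. C7-C6 has covered 74% of the way to its product bond order. N2-C8 has covered 32% of the way to its product bond order. C7-N2 has covered 34% of the way to its product bond order. The three forming and breaking bonds have made 46% of their change in bond order on average. The blind forecast that the transition state would be central holds: the transition state is central. At the transition state, C7-C6 is further along than N2-C8. The step carries a synchronicity of 0.70 at the transition state.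

What moves at the saddle point? The structure has a single imaginary frequency of 365i cm-1. N2-C8 makes up 74% of the stretching of the three forming and breaking bonds in the imaginary mode, and C7-C6 makes up 20% of the stretching of the three forming and breaking bonds in the imaginary mode.

Which way does charge go? Partner B has given up 0.39 e of charge at the transition state, and partner A has taken up 0.39 e of charge at the transition state. The frontier orbitals come next. The gap from the HOMO of partner B to the LUMO of partner A at B3LYP-D3(BJ)/def2-SVP, 5.9 eV, is smaller than the gap from the HOMO of partner A to the LUMO of partner B at B3LYP-D3(BJ)/def2-SVP, 8.0 eV.

Now the energies. Unless something else is named, an energy here is an electronic energy at ωB97M-V/def2-TZVP on geometries from B3LYP-D3(BJ)/def2-SVP in the gas phase, and a barrier is counted from the complex of the two partners. I take the partners one at a time. Partner A needs 46.6 kcal/mol of electronic energy to distort partner A into its transition-state shape at B3LYP-D3(BJ)/def2-SVP in the gas phase. Partner B needs 27.5 kcal/mol of electronic energy to distort partner B into its transition-state shape at B3LYP-D3(BJ)/def2-SVP in the gas phase. Once distorted, they meet with an electronic interaction energy of -30.9 kcal/mol between the two distorted partners at the transition state at B3LYP-D3(BJ)/def2-SVP in the gas phase. The 46.6 kcal/mol of electronic energy to distort partner A, the 27.5 kcal/mol of electronic energy to distort partner B and the electronic interaction energy of -30.9 kcal/mol between them add up to the barrier of 43.2 kcal/mol in electronic energy above the separated molecules at B3LYP-D3(BJ)/def2-SVP in the gas phase.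

Then the two ends of the path. Between them the calculation gives a -1.0 kcal/mol reaction energy in electronic energy between the minima at the two ends of the path at ωB97M-V/def2-TZVP//B3LYP-D3(BJ)/def2-SVP in the gas phase.

One height remains, the climb from the complex. The step has a barrier in electronic energy above the complex of the two partners at ωB97M-V/def2-TZVP//B3LYP-D3(BJ)/def2-SVP in the gas phase that comes to 49.9 kcal/mol. The blind forecast of 39.0 kcal/mol for the barrier in electronic energy above the complex of the two partners at ωB97M-V/def2-TZVP//B3LYP-D3(BJ)/def2-SVP in the gas phase was 10.9 kcal/mol too low.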